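Start at the reactant end of the path, where no bond has started to change yet, and write the whole reaction down: `C[C:7](C)=[CH2:8].C[C:10](=[O:3])[O:5][OH:4]>>C[C:7]1(C)[CH2:8][O:4]1.C[C:10]([OH:3])=[O:5]`. The step drawn here, read from left to right, is an epoxidation of an alkene by a peracid (the Prilezhaev reaction).

Take the two reactants one at a time. The alkene is `[CH2:8]=[C:7](C)C`, isobutene, a small molecule of four carbons. Its double bond joins C7 and C8, and the two ends of that bond carry different things. C7 bears two methyl groups and no hydrogen. C8 is a plain methylene end with two hydrogens. The alkene has no other group, and neither of its two reacting carbons carries a heteroatom as drawn.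

The peracid is `C[C:10](=[O:3])[O:5][OH:4]`, peracetic acid. Read it along the chain from the methyl end: a methyl group sits on C10, C10 has a double bond to O3 and a single bond to O5, O5 is joined to O4, and O4 holds H4. So O4 is the end oxygen of the peroxide link, bonded to O5 and H4 and to nothing else. O4 is the oxygen that passes to the alkene. Neither molecule carries a formal charge.

Now count what has to change. Three bonds form and two break, and three more change their order, all eight in this one step. C8-O4 forms and C7-O4 forms, which puts O4 on both alkene carbons. C8-C7 drops to a single bond. O4-O5 breaks, which takes O4 away from the peracid. O4-H4 breaks as well, and H4-O3 forms, so the hydrogen ends up on the oxygen that began as the carbonyl oxygen. C10-O3 drops to a single bond, and O5-C10 rises to a double bond. The two oxygens left on C10 have thus traded roles.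

The alkene leaves as the epoxide `C[C:7]1(C)[CH2:8][O:4]1`, a three-membered ring of two carbons and one oxygen. Both methyl groups stay on C7, and C8 keeps its two hydrogens. The peracid leaves as acetic acid, `C[C:10](=[O:5])[OH:3]`, with its methyl group still on C10.

At B3LYP-D3(BJ)/def2-SVP in the gas phase: electronic energies, counted from the complex of the two partners; a bond's progress is the share made of its change in Wiberg bond order between the path's two ends. The barrier comes to 17.7 kcal/mol, the reaction energy to -56.1 kcal/mol. The saddle point in numbers: C8-O4 2.04 Å (bond order 0.34), C7-O4 2.13 Å (bond order 0.25), H4-O3 1.61 Å (bond order 0.16), O4-H4 1.01 Å (bond order 0.71) and O4-O5 1.84 Å (bond order 0.51). On the mean the several forming and breaking bonds have come 27% of their way at the saddle point; the 120 steps of its class computed alike show a median of 28%, eight of ten between 23% and 32%: this step lies inside that span. These steps split at their median reaction energy, -52.6 kcal/mol: the more downhill half has its saddle points at a median of 27%, the other half at 29%: in this class the bonds have come less far at the saddle points of the more downhill steps; this step is of the more downhill half. Three classes computed alike, in the order of their median reaction energies, each with that median and with the median of how far the bonds have come at its saddle points: this step's class, 120 steps: -52.6 kcal/mol, 28%; a [2+2] cycloaddition of two ketenes to a cyclobutane-1,3-dione, 68 steps: -27.8 kcal/mol, 39%; a 1,5-electrocyclisation of a vinyldiazo compound to a 3H-pyrazole, 58 steps: -2.4 kcal/mol, 41%. At the more reliable ωB97M-V/def2-TZVP the median reaction energy for the 1,5-electrocyclisation of a vinyldiazo compound to a 3H-pyrazole would be about -9 kcal/mol in place of -2.4 kcal/mol.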